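The question is how high the barrier of `O=[C:1]([N:4]=[N+:9]=[N-:6])[c:8]1cccnc1>>[N:6]#[N:9].O=[C:1]=[N:4][c:8]1cccnc1` is, and how that number depends on the starting point of the count and on the level of theory.

In the reactant `[N-:6]=[N+:9]=[N:4][C:1](=O)[c:8]1cccnc1`, C1 carries the carbonyl oxygen and stands between two groups: the azide chain, attached through N4, and the pyridine ring, attached through C8. N9 sits next to N4, and N6 is the terminal atom of the chain. In the product `O=[C:1]=[N:4][c:8]1cccnc1`, the ring sits on N4, and `[N:6]#[N:9]` is the dinitrogen made of N6 and N9. So C8-N4 forms, C8-C1 breaks, N4-N9 breaks and C1-N4 rises to a double bond.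

The step drawn here, read from left to right, is a Curtius rearrangement.

The forecaster reasoned that loss of dinitrogen would pay strongly, since the new triple bond between N6 and N9 should be very strong and the azide unit should be high in energy. It expected the cumulated arrangement around C1 to add further stabilisation, and it concluded that the step would have a large driving force. The forecaster pictured C8 bridging C1 and N4 as N4-N9 stretched, and it expected the azide to twist out of conjugation with the carbonyl group. It expected the ring nitrogen to draw density away from C8, and that would make the pyridine ring a slightly worse migrating group than plain phenyl. It thought the lone pair of the carbonyl oxygen would help as the cumulene formed.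

Unless something else is named, an energy here is an electronic energy at ωB97M-V/def2-TZVP on geometries from B3LYP-D3(BJ)/def2-SVP in the gas phase, and a barrier is counted from the reactant at its lowest located minimum. For this saddle point the calculation gives a barrier of 31.6 kcal/mol in electronic energy above the reactant at its lowest located minimum at ωB97M-V/def2-TZVP//B3LYP-D3(BJ)/def2-SVP in the gas phase. On that height, the blind forecast of 29.0 kcal/mol for the barrier in electronic energy above the reactant at its lowest located minimum at ωB97M-V/def2-TZVP//B3LYP-D3(BJ)/def2-SVP in the gas phase was 2.6 kcal/mol too low.

The first thing to look at is the starting point of the count. The path has a zero of its own, the minimum at its reactant end, and from it comes a barrier of 31.7 kcal/mol in electronic energy above the minimum at the reactant end of the path at ωB97M-V/def2-TZVP//B3LYP-D3(BJ)/def2-SVP in the gas phase.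

The second thing to look at is the level of theory. The barrier in electronic energy above the reactant at its lowest located minimum in the gas phase, always with the saddle point and the minima on both sides as optimised at B3LYP-D3(BJ)/def2-SVP, comes to 40.8 kcal/mol at B3LYP-D3(BJ)/def2-SVP, 37.6 kcal/mol at M06-2X/6-31G(d), 35.9 kcal/mol at M06-2X/def2-TZVP, 36.6 kcal/mol at ωB97X-D/def2-TZVP and 31.6 kcal/mol at ωB97M-V/def2-TZVP. Taking the shifts one at a time, going from B3LYP-D3(BJ)/def2-SVP to M06-2X/6-31G(d)//B3LYP-D3(BJ)/def2-SVP, in electronic energy in the gas phase, lowers the barrier, counted from the reactant at its lowest located minimum, by 3.2 kcal/mol. Next, going from B3LYP-D3(BJ)/def2-SVP to M06-2X/def2-TZVP//B3LYP-D3(BJ)/def2-SVP, in electronic energy in the gas phase, lowers the barrier, counted from the reactant at its lowest located minimum, by 4.9 kcal/mol. Finally, going from B3LYP-D3(BJ)/def2-SVP to ωB97X-D/def2-TZVP//B3LYP-D3(BJ)/def2-SVP, in electronic energy in the gas phase, lowers the barrier, counted from the reactant at its lowest located minimum, by 4.2 kcal/mol.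

What remains is where the step leads. The path ends at a -54.2 kcal/mol reaction energy in electronic energy between the minima at the two ends of the path at ωB97M-V/def2-TZVP//B3LYP-D3(BJ)/def2-SVP in the gas phase. The geometry's own functional gives a -46.5 kcal/mol reaction energy in electronic energy between the minima at the two ends of the path at B3LYP-D3(BJ)/def2-SVP in the gas phase. The separated molecules show a -53.0 kcal/mol reaction energy in electronic energy between the separate, relaxed molecules of the two sides at ωB97M-V/def2-TZVP//B3LYP-D3(BJ)/def2-SVP in the gas phase. The blind forecast of -46.0 kcal/mol for the reaction energy in electronic energy between the separate, relaxed molecules of the two sides at ωB97M-V/def2-TZVP//B3LYP-D3(BJ)/def2-SVP in the gas phase was 7.0 kcal/mol too high.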